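`[CH2:5]=[N+:6]=[N-:7].Fc1cc(F)cc(C[C:8]#[CH:4])c1>>Fc1cc(F)cc(C[C:8]2=[CH:4][N:7]=[N:6][CH2:5]2)c1`

`[CH2:5]=[N+:6]=[N-:7].CN(C)C(=O)C[C:8]#[CH:4]>>CN(C)C(=O)C[C:8]1=[CH:4][N:7]=[N:6][CH2:5]1`

One class holds both reactions shown: taken from left to right as drawn, either one is a 1,3-dipolar cycloaddition of a diazo compound to an alkyne.

The same diazo compound, `[CH2:5]=[N+:6]=[N-:7]`, stands on the left-hand side of both the 3,5-difluorophenyl member and the dimethylcarbamoyl member, with the chain C5-N6-N7, a positive formal charge on N6 and a negative one on N7. Beside it stands a terminal alkyne whose triple bond joins C8 to C4, with a hydrogen on C4 and a methylene carbon on C8. The right-hand side of each member is one neutral molecule with a five-membered ring of C5, N6, N7, C4 and C8. Two bonds are new there: C5-C8 and N7-C4. C5-N6 drops to a single bond, and C8-C4 is a double bond on the right. No pair of atoms bonded on the left-hand side is unbonded on the right, and the formal charges on N6 and N7 are gone. The two members differ in one group: the methylene carbon carries a 3,5-difluorophenyl ring in one and a dimethylcarbamoyl group in the other. On each side, that methylene carbon stands between the group and C8: the group sits not on an atom whose bonds change but on a neighbour of one.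

Reactants and products keep the structures optimised at B3LYP-D3(BJ)/def2-SVP, at whichever level their energy is computed; gas phase and electronic energy are common to the four reaction energies; which member has the lower, that is the more negative, reaction energy is said only for differences above 1.0 kcal/mol; right-hand side less left-hand side, taken between the separate, relaxed molecules of the two sides: that is either member's reaction energy.

For the reaction energy at B3LYP/def2-SVP the calculation returns -49.2 kcal/mol for the 3,5-difluorophenyl member and -51.1 kcal/mol for the dimethylcarbamoyl member, so that the dimethylcarbamoyl member lies 1.9 kcal/mol lower.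

The 3,5-difluorophenyl member has a reaction energy of -54.7 kcal/mol at B3LYP-D3(BJ)/def2-SVP, the dimethylcarbamoyl member one of -55.7 kcal/mol; the two differ by 1.0 kcal/mol: too close to call.

Run the dimethylcarbamoyl member's reaction forwards and the 3,5-difluorophenyl member's backwards, on paper: the energy of that exchange is the dimethylcarbamoyl member's reaction energy less the 3,5-difluorophenyl member's.

As the level changes, the 3,5-difluorophenyl member's reaction energy shifts by -5.5 kcal/mol, the dimethylcarbamoyl member's by -4.6 kcal/mol; the difference was -1.9 kcal/mol and becomes -1.0 kcal/mol: a change of 0.9 kcal/mol.

Within the class (566 counted pairs from 491 reactions), a reaction energy shifts by 6.8 kcal/mol in the median, a difference by 0.8 kcal/mol (sizes only); eight in ten differences change by 1.6 kcal/mol at most; ranking is possible at B3LYP/def2-SVP for 415 pairs: at B3LYP-D3(BJ)/def2-SVP the ranking comes out the same in 372, opposite in 7, too close to call in 36; this pair is one of the pairs counted for the class.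

In the case of one more pair from this class, take the difference as it stands at B3LYP/def2-SVP and use that value at B3LYP-D3(BJ)/def2-SVP: eight pairs out of ten stay within 1.6 kcal/mol; the lower member stays the lower in 372 of 415 pairs that can be ranked; a difference changes by 0.8 kcal/mol in the median, a reaction energy on its own shifts by 6.8 kcal/mol: at least twice as much; what is measured is the change of level, not the error of either level.

Carried over unchanged, this pair's difference would be off by 0.9 kcal/mol, within the 1.6 kcal/mol allowed; the ranking that can be given at B3LYP/def2-SVP, with the dimethylcarbamoyl member lower, is too close to call at B3LYP-D3(BJ)/def2-SVP.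

How often such an estimate holds was counted on some computed cases of the class; for further cases it may hold less often.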